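Read from the drawn reactant `C=[CH:1]/[N:8]=[N:3]/N`, the reacting atoms lie in the middle of a short chain. C1 is a vinylic carbon: it carries H1, is doubly bonded to a terminal methylene group and is singly bonded to N8. N8 is doubly bonded to N3, and N3 carries the terminal amino group. In the product `C=[C-:1][NH:8][N:3]=[NH2+]`, the former H1 sits on N8. C1 is left with a formal negative charge, and the terminal nitrogen, now drawn with a double bond to N3, carries a formal positive charge.

The bookkeeping of the step is short. C1-H1 breaks and N8-H1 forms, so the hydrogen passes between two directly bonded atoms. N3-N8 drops to a single bond. At the saddle point C1, H1 and N8 form a three-membered ring, while N3 and its changing bond to N8 lie outside that ring. The whole step is `C=[CH:1]/[N:8]=[N:3]/N>>C=[C-:1][NH:8][N:3]=[NH2+]`.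

The saddle point and the minima on both sides of it were optimised at B3LYP-D3(BJ)/def2-SVP in the gas phase; every other level enters as a single point on those structures. Two questions are then open. How high is the barrier for such a shift of hydrogen between neighbours? And how far does the number depend on the level at which these structures are evaluated? As for conventions, what follows is electronic energy at B3LYP-D3(BJ)/def2-SVP in the gas phase wherever nothing else is named, with each barrier counted from the minimum at the reactant end of the path.

For the barrier, the barrier in electronic energy above the minimum at the reactant end of the path in the gas phase, always with the saddle point and the minima on both sides as optimised at B3LYP-D3(BJ)/def2-SVP, comes to 85.3 kcal/mol at B3LYP-D3(BJ)/def2-SVP, 84.9 kcal/mol at B3LYP/def2-SVP, 89.1 kcal/mol at M06-2X/def2-TZVP and 89.8 kcal/mol at ωB97M-V/def2-TZVP.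

The energy of the charge-separated product relative to the reactant is a separate matter. The level of the geometry yields a reaction energy in electronic energy between the minima at the two ends of the path at B3LYP-D3(BJ)/def2-SVP in the gas phase that comes to 52.9 kcal/mol. The same treatment stripped of its correction term returns a reaction energy in electronic energy between the minima at the two ends of the path at B3LYP/def2-SVP//B3LYP-D3(BJ)/def2-SVP in the gas phase that comes to 52.5 kcal/mol. With the third level the product end shows a reaction energy in electronic energy between the minima at the two ends of the path at M06-2X/def2-TZVP//B3LYP-D3(BJ)/def2-SVP in the gas phase that comes to 55.0 kcal/mol. The fourth level assigns the step a reaction energy in electronic energy between the minima at the two ends of the path at ωB97M-V/def2-TZVP//B3LYP-D3(BJ)/def2-SVP in the gas phase that comes to 55.5 kcal/mol.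

What remains is the displacement of each single-point barrier against the value of the geometry's own level, taken in the same order. For the closest relative, in electronic energy in the gas phase, the change from B3LYP-D3(BJ)/def2-SVP to B3LYP/def2-SVP//B3LYP-D3(BJ)/def2-SVP moves the barrier, counted from the minimum at the reactant end of the path, by 0.4 kcal/mol, which counts as about the same. Turning to the next level, in electronic energy in the gas phase, the change from B3LYP-D3(BJ)/def2-SVP to M06-2X/def2-TZVP//B3LYP-D3(BJ)/def2-SVP raises the barrier, counted from the minimum at the reactant end of the path, by 3.8 kcal/mol. Finally, in electronic energy in the gas phase, the change from B3LYP-D3(BJ)/def2-SVP to ωB97M-V/def2-TZVP//B3LYP-D3(BJ)/def2-SVP raises the barrier, counted from the minimum at the reactant end of the path, by 4.6 kcal/mol.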